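The alcohol `C1CC1[CH2:8][OH:3]` carries a cyclopropyl ring on C8, and the same carbon bears the hydrogen H8 and the oxygen O3, which holds the hydrogen H3. The imine `C1CC1[N:9]=[CH2:5]` carries a cyclopropyl ring on N9, and N9 is double-bonded to the methylene end C5. The step as drawn is `C1CC1[CH2:8][OH:3].C1CC1[N:9]=[CH2:5]>>C1CC1[CH:8]=[O:3].C1CC1[NH:9][CH3:5]`. As drawn, from left to right, this step is an uncatalysed transfer of two hydrogens from an alcohol to an imine. Two bonds form, H8-C5 and H3-N9, and two break, H8-C8 and O3-H3. C8-O3 rises to a double bond, and C5-N9 drops to a single bond. Both cyclopropyl rings stand outside these changes in the drawing.

The saddle point and the minima on both sides were optimised at B3LYP-D3(BJ)/def2-SVP in gas phase. Every other level named below is a single point on those geometries. Two questions are open. How high is the barrier for this transfer of H8 and H3, and what energy separates the two sides? And how far do these numbers differ from level to level on unchanged structures?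

Energies are given in electronic energy at B3LYP-D3(BJ)/def2-SVP in the gas phase and a barrier is counted from the separated molecules, unless something else is named. For this saddle point, the calculation gives a barrier of 20.3 kcal/mol at B3LYP-D3(BJ)/def2-SVP in the gas phase, in electronic energy, above the separated molecules. The two sides of the step are separated by a reaction energy of -11.4 kcal/mol at B3LYP-D3(BJ)/def2-SVP in the gas phase, in electronic energy, between the separate, relaxed molecules of the two sides.

The single points begin with the level that shares its basis set with the geometry's own level. On the unchanged structures, this gives a barrier of 25.9 kcal/mol at B3LYP/def2-SVP//B3LYP-D3(BJ)/def2-SVP in the gas phase, in electronic energy, above the separated molecules. The step then has a reaction energy of -11.1 kcal/mol at B3LYP/def2-SVP//B3LYP-D3(BJ)/def2-SVP in the gas phase, in electronic energy, between the separate, relaxed molecules of the two sides. Going from B3LYP-D3(BJ)/def2-SVP to B3LYP/def2-SVP//B3LYP-D3(BJ)/def2-SVP, in electronic energy in the gas phase, raises the barrier, counted from the separated molecules, by 5.6 kcal/mol.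

The next level keeps that functional and takes another basis set. What are the two numbers now? The saddle point stands at a barrier of 28.2 kcal/mol at B3LYP/6-31G(d)//B3LYP-D3(BJ)/def2-SVP in the gas phase, in electronic energy, above the separated molecules. The two sides are separated by a reaction energy of -12.1 kcal/mol at B3LYP/6-31G(d)//B3LYP-D3(BJ)/def2-SVP in the gas phase, in electronic energy, between the separate, relaxed molecules of the two sides. Going from B3LYP-D3(BJ)/def2-SVP to B3LYP/6-31G(d)//B3LYP-D3(BJ)/def2-SVP, in electronic energy in the gas phase, raises the barrier, counted from the separated molecules, by 7.9 kcal/mol.

The last level carries another functional and another basis set at once, and the structures remain those of the original optimisation. What does it give for the same step? The calculation arrives at a barrier of 29.3 kcal/mol at ωB97X-D/def2-TZVP//B3LYP-D3(BJ)/def2-SVP in the gas phase, in electronic energy, above the separated molecules. Beside this barrier stands a reaction energy of -10.5 kcal/mol at ωB97X-D/def2-TZVP//B3LYP-D3(BJ)/def2-SVP in the gas phase, in electronic energy, between the separate, relaxed molecules of the two sides. Going from B3LYP-D3(BJ)/def2-SVP to ωB97X-D/def2-TZVP//B3LYP-D3(BJ)/def2-SVP, in electronic energy in the gas phase, raises the barrier, counted from the separated molecules, by 9.0 kcal/mol.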